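How do I read this silyl step from its structures, and what barrier goes with it?

Begin with the drawing, and with what sits on each reacting atom: `C[C:3](=[O:4])/[CH:8]=[CH:9]\[O:7][SiH2:1]c1ccco1>>C/[C:3]([O:4][SiH2:1]c1ccco1)=[CH:8]/[CH:9]=[O:7]`. As drawn, from left to right, this step is a 1,5-shift of a silyl group between the two oxygens of a silyl enol ether of a 1,3-dicarbonyl compound.

C3 is a ketone carbon: it carries a methyl group, a double bond to O4 and a single bond to C8. C8 and C9 are the two carbons of the alkene, and each carries one hydrogen. C9 also carries O7 by a single bond, and O7 links the alkene to silicon. Si1 carries two hydrogens and a furan ring, joined through the ring carbon next to the ring oxygen. That ring is five-membered, with four carbons and one oxygen. The labelled atoms thus form a chain, O4, C3, C8, C9, O7, with Si1 attached at its O7 end. The double bond between C8 and C9 is drawn cis: C3 and O7 stand on the same side of it.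

Now the bonds. At silicon, O4-Si1 forms and O7-Si1 breaks; these are the one new bond and the one lost bond of the step. Along the chain, C3-C8 rises to a double bond and C9-O7 rises to a double bond, while O4-C3 drops to a single bond and C8-C9 drops to a single bond. Si1 keeps its two hydrogens and its furan ring, and C3 keeps its methyl group.

What is new in the product is an aldehyde at C9, with O7 as its carbonyl oxygen, and a silyl enol ether oxygen, O4, on C3. Across the new double bond between C3 and C8, O4 and C9 are drawn cis.

Geometries from B3LYP-D3(BJ)/def2-SVP; on them electronic energies in the gas phase, barriers from the reactant at its lowest located minimum. The barrier of this step: 6.6 kcal/mol at B3LYP/def2-SVP; 5.6 kcal/mol at B3LYP-D3(BJ)/def2-SVP; the move, -1.0 kcal/mol. The 96 steps of its class computed alike show -0.3 kcal/mol in the median for that change, eight of ten between -0.8 kcal/mol and +0.4 kcal/mol: this step lies under the lower end of that span. Between B3LYP/def2-SVP and B3LYP-D3(BJ)/def2-SVP the class's median move is small, -0.3 kcal/mol: on a next step of this class computed alike it is the allowance that counts: 0.7 kcal/mol around the barrier at B3LYP/def2-SVP with the median added, as in eight of ten or more of these steps. For this step the sum is 6.3 kcal/mol and the barrier at B3LYP-D3(BJ)/def2-SVP 5.6 kcal/mol: 0.7 kcal/mol apart, within the allowance; the allowance is the longer of the span's two sides, so a step beyond the span's nearer end can still lie within the allowance; taken as it is, the barrier at B3LYP/def2-SVP misses that at B3LYP-D3(BJ)/def2-SVP by 1.0 kcal/mol; this step is itself among the 96 steps counted.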